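`COc1ccc([CH:7]=[N+:6]=[N-:2])cc1.C[C:8]#[C:9]Br`

Two bonds to make, C7-C8 and N2-C9, and no atom pair comes apart entirely: `COc1ccc([CH:7]=[N+:6]=[N-:2])cc1.C[C:8]#[C:9]Br>>COc1ccc([C@@H:7]2[N:6]=[N:2][C:9](Br)=[C:8]2C)cc1`. As drawn, from left to right, this step is a 1,3-dipolar cycloaddition of a diazo compound to an alkyne.

Left side, molecule one: the diazo compound `COc1ccc([CH:7]=[N+:6]=[N-:2])cc1`. Its chain runs C7, N6, N2, drawn with a double bond from C7 to N6 and another from N6 to N2, a formal plus charge on N6 and a formal minus charge on the end atom N2. C7 carries one hydrogen and a benzene ring, and that ring has a methoxy group para to C7. Molecule two: the alkyne `C[C:8]#[C:9]Br`, a chain of three carbons. C8 and C9 share the triple bond; C8 carries a methyl group and C9 a bromine atom.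

Right side: one product, `COc1ccc([C@@H:7]2[N:6]=[N:2][C:9](Br)=[C:8]2C)cc1`, with no formal charge anywhere. Its five-membered ring runs C7, N6, N2, C9, C8 and back to C7. C7-C8 and N2-C9 are the new bonds. C7-N6 drops to a single bond, and C8-C9 drops to a double bond. A double bond links N6 and N2 in the ring, and neither nitrogen has a substituent. C7 now has four different neighbours: hydrogen, the methoxyphenyl ring, N6 and C8, and it is drawn with one defined configuration. C8 holds the methyl group beside its ring bonds, and C9 holds the bromine atom beside its bond to N2.

The geometries come from B3LYP-D3(BJ)/def2-SVP and stay the same at both levels; the energies are electronic, in the gas phase; each reaction energy is taken between the separate, relaxed molecules of the two sides. This step's reaction energy is -51.7 kcal/mol at M06-2X/def2-TZVP and -58.6 kcal/mol at ωB97M-V/def2-TZVP: a shift of -6.9 kcal/mol. In this class, with 479 steps counted, the shift has a median of -5.3 kcal/mol, eight of ten from -6.2 kcal/mol to -4.4 kcal/mol; this step, one of those counted, lies under that span. With a further step of this class in hand, the class's rule gives its reaction energy at ωB97M-V/def2-TZVP as the one at M06-2X/def2-TZVP less 5.3 kcal/mol, usually to within 0.9 kcal/mol (how far the span above reaches from its median); that margin is on the change of level alone. Applied to this step, the rule turns -51.7 kcal/mol into -57.0 kcal/mol (less 5.3 kcal/mol); the value computed at ωB97M-V/def2-TZVP is -58.6 kcal/mol, 1.6 kcal/mol away, outside the margin.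

How often such an estimate holds was counted on some computed cases of the class; for further cases it may hold less often.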